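Student: What has to happen for `COc1ccc([C:4]#[C:9][C@H:5](C)[O:2][S:6]C)cc1>>COc1ccc([C:4](=[C:9]=[CH:5]C)[S@@:6](C)=[O:2])cc1` to go from left to right, where along the way does the transition state lie, and how high is the barrier?

Tutor: Take the bonds that have to be made and broken. C4-S6 forms, and C5-O2 breaks. Now look at the left side to see where those atoms stand. The benzene ring with its methoxy group is bonded to C4. C4 and C9 share a triple bond. C9 is bonded to C5, and C5 carries a methyl group and a hydrogen. From C5 the chain runs on to O2, then to S6, and S6 carries a methyl group of its own. So the chain C4, C9, C5, O2, S6 has C4 at one end and S6 at the other, and the new bond C4-S6 joins those two ends.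

Now the right side. S6 is bonded to C4 and to its methyl group, and it keeps O2. O2-S6 rises to a double bond. C9-C5 rises to a double bond. C4-C9, a triple bond on the left, is drawn as a double bond on the right. On the left the drawing fixes the configuration at C5; on the right it fixes the configuration at S6.

The step drawn here, read from left to right, is a [2,3]-sigmatropic rearrangement of a propargylic sulfenate to an allenyl sulfoxide. The path runs in one stage. The reacting atoms C4, C9, C5, O2 and S6 form a ring of five atoms at the transition state.

We need two conventions for what comes next. For the energies, unless the sentence names something else, read every energy as electronic energy at B3LYP-D3(BJ)/def2-SVP in the gas phase and every barrier as measured from the minimum at the reactant end of the path. For the bonds, the charges are IAO charges and the bond orders are of Wiberg's kind, in the IAO basis.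

Now to your questions. Where does the transition state lie? The transition state lies at 44% of the stretch of the path in which the bonds change. How high does the energy stand there? The climb comes out as a 20.7 kcal/mol barrier at B3LYP-D3(BJ)/def2-SVP in the gas phase, in electronic energy, above the minimum at the reactant end of the path. Beside it stands a 23.1 kcal/mol barrier at ωB97M-V/def2-TZVP//B3LYP-D3(BJ)/def2-SVP in the gas phase, in electronic energy, above the minimum at the reactant end of the path. How far along in bond order do the two bonds stand at that point? At the transition state the two forming and breaking bonds stand, on average, at 51% of their change in bond order; under 40% counts as early and over 60% as late, so it is central; the per cent of the stretch measures something else, the place on the way.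

Next, keep your eye on C4 and S6, and on C5 and O2.

50% of the way along the stretch of the path in which the bonds change, the electronic energy at B3LYP-D3(BJ)/def2-SVP in the gas phase lies 20.4 kcal/mol above the minimum at the reactant end of the path; C4-S6 measures 2.29 Å (bond order 0.42), C5-O2 measures 2.04 Å (0.33).

Stay with the same atoms, S6 and O2 among them.

99% of the way along that stretch, the energy lies at 11.4 kcal/mol; C4-S6 measures 1.92 Å (bond order 0.72), C5-O2 measures 2.78 Å (0.04).

At 99% of that stretch the path is not yet at its end: the energy there lies 3.0 kcal/mol above the minimum at the product end of the path. The calculation gives an 8.4 kcal/mol reaction energy at B3LYP-D3(BJ)/def2-SVP in the gas phase, in electronic energy, between the minima at the two ends of the path. A basis as small as def2-SVP describes oxidised sulfur poorly. With the geometries unchanged, a better level, ωB97M-V/def2-TZVP, gives this step a reaction energy of +0.3 kcal/mol.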